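The bonds to be made and broken stand in the step as drawn, `[H]/[N:5]=[N:7]/[CH:9](O)[C:1](=O)OC>>CO[C:1](=O)[NH:5]/[N:7]=[CH:9]/O`: N5-C1 has to be made, and C1-C9 has to be broken. The steps of its class are taken from two public data sets and computed anew: those in which the same pattern of bonds between the same elements forms, breaks and changes in order.

The reactant is a methyl ester whose carbonyl carbon, C1, is bonded to C9. C9 is a saturated carbon that bears a hydroxyl group and one hydrogen, and its remaining bond goes to N7. N7 is joined by a double bond to N5, and N5 carries one hydrogen and ends the chain. The four reacting atoms therefore lie in an open chain, C1, C9, N7, N5, with the ester group at one end and the hydrogen on nitrogen at the other. No atom in either structure is drawn with a formal charge.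

In the step, the two ends of that chain become bonded. N5-C1 forms and C1-C9 breaks, so the ester group changes its point of attachment from carbon to nitrogen. C9-N7 rises to a double bond, and N5-N7 drops to a single bond. At the saddle point, C1, N5, N7 and C9 form a ring of four atoms.

What is new in the product is the bond from the ester carbon to nitrogen, and the carbon-nitrogen double bond at the far end of the chain. C1 now bears N5 beside its carbonyl oxygen and methoxy group. N5 bears C1, N7 and a hydrogen, and C9 bears its hydroxyl group and a hydrogen and is doubly bonded to N7.

The geometries come from B3LYP-D3(BJ)/def2-SVP; the barriers, electronic energies in the gas phase, count from the minimum at the reactant end of the path. The barrier of this step: 52.0 kcal/mol at B3LYP/def2-SVP; 52.4 kcal/mol at B3LYP-D3(BJ)/def2-SVP; the move, +0.4 kcal/mol. Among the 30 steps of its class computed alike the median move is -0.5 kcal/mol; between -1.1 kcal/mol and +0.3 kcal/mol lie eight of ten: this step lies over the upper end of that span. Between B3LYP/def2-SVP and B3LYP-D3(BJ)/def2-SVP the class's median move is small, -0.5 kcal/mol: on a next step of this class computed alike it is the allowance that counts: 0.8 kcal/mol around the barrier at B3LYP/def2-SVP with the median added, as in eight of ten or more of these steps. For this step the sum did not come within the allowance: 51.5 kcal/mol, 0.9 kcal/mol from its barrier at B3LYP-D3(BJ)/def2-SVP; taken as it is, the barrier at B3LYP/def2-SVP misses that at B3LYP-D3(BJ)/def2-SVP by 0.4 kcal/mol; this step is itself among the 30 steps counted.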